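Let us begin with what the forecaster has on the board: the two structures, the bonds that change, the level, the medium and the question. It has no number of the calculation. The step as drawn is `[cH:2]1[cH:10][n:3][n:9][cH:8][n:1]1.C/[CH:7]=[CH:4]/Sc1ccccc1>>C[C@H:7]1[C@@H:10]2[CH:2]=[N:1][C@@H:8]([N:9]=[N:3]2)[C@@H:4]1Sc1ccccc1`. As drawn, from left to right, this step is a Diels-Alder reaction of an azine with an alkene. Before we reason about it, we need names for the molecules: partner A is `[cH:2]1[cH:10][n:3][n:9][cH:8][n:1]1`, which bears N1, C2, N3, C8, N9 and C10, and partner B is `C/[CH:7]=[CH:4]/Sc1ccccc1`, which bears C4 and C7.

Let us read the drawing slowly. Partner A is a six-membered ring with three nitrogens. Walking around it we meet C2, C10, N3, N9, C8 and N1, so C8 sits between two nitrogens, while C10 has one nitrogen and one carbon beside it. Partner B is an alkene, with a methyl group on C7 and a sulfur on C4, and that sulfur carries a phenyl ring. Two bonds form, C10-C7 and C8-C4, and they lay a two-carbon bridge across the ring. In the drawn product the double bonds of the new bicycle are N3-N9 and C2-N1, and the C7-C4 double bond has become a single bond.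

Now we follow the forecaster's reasoning. The forecaster reasoned that the ring would give up a stabilisation of its own in this step. It thought that this loss would keep the barrier from being very low. The forecaster argued that the three ring nitrogens would pull down the acceptor orbital of the ring, and it judged that a reaction with a donor-substituted alkene would be feasible. The forecaster concluded that these two terms would balance, and it guessed a barrier from that balance, counted from the complex.

The forecaster argued that the sulfur on C4 would decide how unevenly the two new bonds form. It reasoned that the sulfur lone pair would push electron density onto C7, and it expected C7 to reach out to C10 ahead of the other end. It thought that C4 would take on cationic character stabilised by sulfur, and it expected the C8-C4 bond to lag. The forecaster expected C10-C7 to be clearly shorter than C8-C4 at the transition state. It expected a central transition state, since the shorter bond would be well developed and the other would still be long.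

Now we turn to the calculation, and we start with the path. Along the path the bonds change in one stage. At the saddle point the calculation gives C10-C7 measuring 2.09 Å at the transition state. The forecast of 2.15 Å for C10-C7 is 0.06 Å longer than the calculated value and counts as a hit. Its companion comes with C8-C4 measuring 2.16 Å. The forecast of 2.55 Å for C8-C4 is 0.39 Å longer than the calculated value. For scale we write the finished bonds beside them, with C10-C7 measuring 1.57 Å at the product end of the path and C8-C4 measuring 1.56 Å.

Lengths are one ruler, and bond orders are another. One convention goes on the board here: the charges are IAO charges and the bond orders are of Wiberg's kind, in the IAO basis, at B3LYP-D3(BJ)/def2-SVP. The two new bonds carry a C10-C7 bond order of 0.44 at the transition state and a C8-C4 bond order of 0.39. Inside the ring we read an N3-N9 bond order of 1.63 and a C2-N1 bond order of 1.63. Around the ring stand a C10-N3 bond order of 1.21, a C2-C10 bond order of 1.19 and an N9-C8 bond order of 1.23. Beside them sits a C8-N1 bond order of 1.23. The alkene link of partner B shows a C7-C4 bond order of 1.40.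

How far have the new bonds come? C10-C7 has covered 47% of the way to its product bond order, and C8-C4 has covered 41% of the way to its product bond order. The two forming bonds have made 44% of their change in bond order on average. The blind forecast that the transition state would be central holds: this is a central transition state.

What passes between the partners at that point? Partner B has given up 0.14 e of charge at the transition state, and partner A has taken up 0.14 e of charge at the transition state. We also note the frontier orbitals of the two molecules: the gap from the HOMO of partner A to the LUMO of partner B at B3LYP-D3(BJ)/def2-SVP, 5.9 eV, is larger than the gap from the HOMO of partner B to the LUMO of partner A at B3LYP-D3(BJ)/def2-SVP, 3.4 eV.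

Energies come next, and their convention needs saying: barriers are counted from the complex of the two partners; unless something else is named they are given in electronic energy, in the gas phase, at ωB97M-V/def2-TZVP//B3LYP-D3(BJ)/def2-SVP. What does it take to bring each partner to its shape at the saddle point? The electronic distortion energy of partner A at B3LYP-D3(BJ)/def2-SVP in the gas phase, 25.4 kcal/mol, is larger than that of partner B, 17.4 kcal/mol. Against that cost stands an electronic interaction energy of -25.7 kcal/mol between the two distorted partners at the transition state at B3LYP-D3(BJ)/def2-SVP in the gas phase. From end to end, the step comes out with a -11.3 kcal/mol reaction energy in electronic energy between the minima at the two ends of the path at ωB97M-V/def2-TZVP//B3LYP-D3(BJ)/def2-SVP in the gas phase.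

That leaves the climb, and we have two figures for it. One is a barrier of 17.2 kcal/mol in electronic energy above the separated molecules at B3LYP-D3(BJ)/def2-SVP in the gas phase. The one we came for is a barrier of 27.9 kcal/mol in electronic energy above the complex of the two partners at ωB97M-V/def2-TZVP//B3LYP-D3(BJ)/def2-SVP in the gas phase. The blind forecast of 22.0 kcal/mol for the barrier in electronic energy above the complex of the two partners at ωB97M-V/def2-TZVP//B3LYP-D3(BJ)/def2-SVP in the gas phase lies 5.9 kcal/mol under the calculated value.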